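`C[C@@H:9](C1OCCO1)[C:4](=O)[CH:6]=[N+:7]=[N-:5]>>C[C@@H:9](C1OCCO1)[CH:6]=[C:4]=O.[N:7]#[N:5]`

`C[C@@H:9](c1ccoc1)[C:4](=O)[CH:6]=[N+:7]=[N-:5]>>C[C@@H:9](c1ccoc1)[CH:6]=[C:4]=O.[N:7]#[N:5]`

Read from left to right, both reactions drawn here are of one class: each is a Wolff rearrangement.

The single change between the two structures is the group on C9: the 1,3-dioxolan-2-yl member carries a 1,3-dioxolan-2-yl group at that atom, the 3-furyl member a 3-furyl group. The 1,3-dioxolan-2-yl group is a saturated ring of five atoms, three carbon and two oxygen, bound through the carbon that lies between the two oxygen atoms. The 3-furyl group is a ring of five atoms, four carbon and one oxygen, with two carbon-carbon double bonds, bound through a carbon two bonds from the oxygen. Each reactant is a diazo ketone: C4 is the carbonyl carbon, C6 is the diazo carbon with one hydrogen, and N7 and N5 complete the diazo group. Besides the varied group, C9 bears a methyl group and a hydrogen. In both reactions C9-C6 forms, C9-C4 breaks and C6-N7 breaks; C4-C6 rises to a double bond and N7-N5 rises to a triple bond. The varied group therefore stands directly on an atom that exchanges one carbon partner for another. The products of each reaction are a ketene, in which C6 carries C9 and C4 keeps its oxygen, and dinitrogen, made up of N7 and N5.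

Both kinds of energy rest on the geometries computed at B3LYP-D3(BJ)/def2-SVP, and the harmonic frequencies are computed there too; every barrier below is computed at B3LYP-D3(BJ)/def2-SVP in the gas phase; either member's barrier starts from the reactant at its lowest located minimum; two barriers that lie 1.0 kcal/mol or less apart count as too close to call; 298.15 K and 1 atm, ideal gas, are the conditions of the free energies.

The 1,3-dioxolan-2-yl member comes to a barrier of 43.2 kcal/mol in electronic energy, the 3-furyl member to one of 42.9 kcal/mol; the gap, 0.3 kcal/mol, is too close to call.

In free energy the calculation gives 36.9 kcal/mol for the 1,3-dioxolan-2-yl member and 39.3 kcal/mol for the 3-furyl member: the 1,3-dioxolan-2-yl member has the lower barrier, by 2.4 kcal/mol.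

From electronic energy to free energy the 1,3-dioxolan-2-yl member's barrier moves by -6.3 kcal/mol and the 3-furyl member's by -3.6 kcal/mol; the gap between the two, counted as the 3-furyl member's barrier less the 1,3-dioxolan-2-yl member's, changes from -0.3 kcal/mol to +2.4 kcal/mol, by 2.7 kcal/mol.

For the 65 pairs counted in this class, which 69 reactions make up, the same change of the kind of energy moves a barrier by 5.0 kcal/mol in the median and a pair's gap by 1.0 kcal/mol, sizes without sign; eight of ten gaps move by 1.9 kcal/mol or less; of the 24 pairs whose gap is called in electronic energy, the order in free energy is the same in 16, the reverse in 1 and too close to call in 7; the class's count takes in this pair too.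

As for a further pair of this class, the gap in free energy is estimated as the gap in electronic energy, plus or minus 1.9 kcal/mol in eight cases of ten; a single barrier is another matter: its median move, 5.0 kcal/mol, is at least twice the gap's, 1.0 kcal/mol; these numbers leave aside how near the harmonic treatment comes to the truth.

This pair's own move of the gap, 2.7 kcal/mol, lies beyond the 1.9 kcal/mol that covers eight cases of ten; the order of the two is too close to call in electronic energy and called in free energy, with the 1,3-dioxolan-2-yl member the lower.

How often such an estimate holds was counted on some computed cases of the class; for further cases it may hold less often.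

Outside that comparison, on the same geometries, the more reliable ωB97M-V/def2-TZVP gives electronic barriers of 31.6 kcal/mol for the 1,3-dioxolan-2-yl member and 34.9 kcal/mol for the 3-furyl member. By those values the 1,3-dioxolan-2-yl member has the lower barrier.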